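Which groups stand at the reacting atoms? In `O=c1o[cH:6][cH:5][cH:8][cH:7]1`, C6 is bonded to the ring oxygen and C7 to the carbonyl carbon, with C5 and C8 linking the two inside the ring. In `COB(OC)[CH:3]=[CH2:9]`, C3 carries the boron with its two methoxy groups, and C9 is the bare methylene end.

The step as drawn is `O=c1o[cH:6][cH:5][cH:8][cH:7]1.COB(OC)[CH:3]=[CH2:9]>>COB(OC)[C@H:3]1[C@@H:7]2C(=O)O[C@@H:6]([CH:5]=[CH:8]2)[CH2:9]1`. As drawn, from left to right, this step is a Diels-Alder reaction of a 2-pyrone with an alkene. Two bonds form, C7-C3 and C6-C9. The drawing also shows that C8-C5 gains double-bond character and that C3-C9 drops to a single bond.

What might one foresee from these structures alone? One would expect the two new bonds to form through one cyclic transition state, with no intermediate between the complex and the bridged ring system. The forecaster reasoned that the ring oxygen would make C6 the most electron-rich end of the diene, which is a mistake: the oxygen donates to the far end, C7, and C6 is the electron-poor end. It also reasoned that the boron would make C9 the more electrophilic end of the vinyl group. On the forecaster's reasoning, C6-C9 should therefore change before C7-C3, which was expected to lag. The transition state should lie near the midpoint of the path, with partial bonds neither reactant-like nor product-like. The forecaster judged the pyrone a deactivated diene and the vinyl partner only mildly electron-poor. The barrier should then stand somewhat above that of an activated pair of partners.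

Now the calculation. Throughout, energies are given in electronic energy at B3LYP-D3(BJ)/def2-SVP in the gas phase, unless something else is named, and a barrier is counted from the complex of the two partners. In the same way, bond orders are Wiberg bond orders in the IAO basis and charges are IAO charges.

Where does the transition state lie? The transition state comes at 43% of the stretch of the path in which the bonds change. For C7-C3 and C6-C9, at 43% of the stretch of the path in which the bonds change the electronic energy at B3LYP-D3(BJ)/def2-SVP in the gas phase is 20.2 kcal/mol above the complex of the two partners, with C7-C3 at 2.40 Å (bond order 0.29), C6-C9 at 2.03 Å (0.48). The blind forecast that the transition state would be central holds: the two forming bonds have made 40% of their change in bond order at the transition state, on average: by that measure (under 40% early, over 60% late) it is central; where it lies on the way, in per cent of the stretch, is another measure.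

How high is the barrier? The calculation gives a barrier of 21.9 kcal/mol in electronic energy above the complex of the two partners at ωB97M-V/def2-TZVP//B3LYP-D3(BJ)/def2-SVP in the gas phase, beside a barrier of 20.2 kcal/mol in electronic energy above the complex of the two partners at B3LYP-D3(BJ)/def2-SVP in the gas phase. The blind forecast of 24.0 kcal/mol for the barrier in electronic energy above the complex of the two partners at B3LYP-D3(BJ)/def2-SVP in the gas phase was 3.8 kcal/mol too high.

Do C6-C9 and C7-C3 change together or one after the other? C6-C9 reaches half of its change at 43% of the stretch of the path in which the bonds change, and C7-C3 reaches half of its change at 58% of that stretch. At the transition state, C6-C9 is further along than C7-C3. As to the sequence, the blind forecast that C6-C9 would change before C7-C3 along the path has the numbers leaning in its favour: they put C6-C9 ahead, though not by enough on every measure for a firm call.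

And does anything interrupt the path? The forecast that the path would run in one stage holds: along the path the bonds change in one stage.

Then, for C7-C3 and C6-C9, at 74% of the stretch of the path in which the bonds change the electronic energy at B3LYP-D3(BJ)/def2-SVP in the gas phase is 5.7 kcal/mol above the complex of the two partners, with C7-C3 at 2.09 Å (bond order 0.64), C6-C9 at 1.62 Å (0.90). At 74% of that stretch the path is not yet at its end: the energy there lies 20.7 kcal/mol above the minimum at the product end of the path. The calculation closes on a reaction energy in electronic energy between the minima at the two ends of the path at B3LYP-D3(BJ)/def2-SVP in the gas phase that comes to -15.0 kcal/mol. On the same geometries the more reliable ωB97M-V/def2-TZVP gives this step a reaction energy of -22.1 kcal/mol.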